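The question is what happens to the barrier of the cycloaddition `C[N+:9](=[CH2:7])[CH2-:4].CC[CH:6]=[C:5](C)C>>CC[C@H:6]1[CH2:7][N:9](C)[CH2:4][C:5]1(C)C` when the ethyl group on C6 is replaced by a methoxymethyl group.

The dipole `C[N+:9](=[CH2:7])[CH2-:4]` has a methyl group on N9 and two bare methylene ends, C4 and C7. The alkene `CC[CH:6]=[C:5](C)C` bears two methyl groups on C5 and an ethyl group on C6. In `COC[CH:6]=[C:5](C)C` the two methyl groups stay on C5, and C6 bears the methoxymethyl group, which places an ether oxygen one carbon away from C6. Two bonds form, C7-C6 and C4-C5, and the atoms C4, C5, C6, C7 and N9 close a ring of five. C6-C5 drops to a single bond, and so does C7-N9. The group that changes sits on C6, an atom that gains a bond.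

The forecaster reasoned that the unstabilized dipole would pass electrons from its filled orbital into the empty orbital of the alkene. The forecaster argued that anything pulling density out of the double bond would lower the barrier. The ethyl group should act as a mild donor and make the alkene less willing to accept electrons. The ether oxygen should withdraw density inductively and bring the empty orbital of the alkene closer to the filled orbital of the dipole. A weak attractive contact between an ether lone pair and the dipole might help in the same direction. The forecaster concluded that the methoxymethyl member would have the lower barrier and guessed a figure for the gap.

The setting, unless another is named: electronic energy, ωB97M-V/def2-TZVP//B3LYP-D3(BJ)/def2-SVP, the gas phase, with a barrier measured from the separated molecules. The direction of the change: the blind forecast that the methoxymethyl member would have the lower barrier holds: the barrier in electronic energy above the separated molecules at ωB97M-V/def2-TZVP//B3LYP-D3(BJ)/def2-SVP in the gas phase for the ethyl member, 3.8 kcal/mol, is higher than that for the methoxymethyl member, 2.0 kcal/mol. The blind forecast of 1.0 kcal/mol for the gap by which the methoxymethyl member would lie below the other, both barriers taken in electronic energy above the separated molecules at ωB97M-V/def2-TZVP//B3LYP-D3(BJ)/def2-SVP in the gas phase, came out 0.8 kcal/mol too small, which counts as a hit. In the calculation, the barrier in electronic energy above the separated molecules at ωB97M-V/def2-TZVP//B3LYP-D3(BJ)/def2-SVP in the gas phase of the ethyl member lies 1.8 kcal/mol above that of the methoxymethyl member.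

Now the two transition states. The charges are IAO charges and the bond orders are of Wiberg's kind, in the IAO basis, at B3LYP-D3(BJ)/def2-SVP. The bond to ask about at C6 is C7-C6. C7-C6 at the transition state of the methoxymethyl member, 2.54 Å, is longer than that bond at the transition state of the ethyl member, 2.46 Å. The other new bond is C4-C5. The two members are about the same in the C4-C5 distance, the charge on C7 and the charge on C4, all at the transition state. Within the ethyl member, the saddle point shows 2.46 Å for C7-C6 and 2.49 Å for C4-C5 at the transition state of the ethyl member. C7-C6 at the transition state of the methoxymethyl member, 2.54 Å, is longer than C4-C5, 2.48 Å. On the progress of the two bonds, C7-C6 and C4-C5 are about equally far along at the transition state of the ethyl member, and C4-C5 and C7-C6 are about equally far along at the transition state of the methoxymethyl member. Along the path, the transition state is early in both members.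

Next, the two alkene carbons. The calculation places -0.17 e on C6 at the transition state of the ethyl member and -0.01 e on C5. For the other member it places -0.19 e on C6 at the transition state of the methoxymethyl member and 0.01 e on C5.

The step ends in the rings `CC[C@H]1CN(C)CC1(C)C` and `COC[C@@H]1CN(C)CC1(C)C`. For these products, the reaction energy in electronic energy between the separate, relaxed molecules of the two sides at ωB97M-V/def2-TZVP//B3LYP-D3(BJ)/def2-SVP in the gas phase for the methoxymethyl member, -73.1 kcal/mol, and that for the ethyl member, -72.1 kcal/mol, are about the same. For the same two transition states, the barrier in electronic energy above the separated molecules at B3LYP-D3(BJ)/def2-SVP in the gas phase for the methoxymethyl member, -3.1 kcal/mol, is lower than that for the ethyl member, 0.2 kcal/mol.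

Does the C7-C6 distance go along with the barrier in this pair?

In this pair the lower barrier in electronic energy above the separated molecules at ωB97M-V/def2-TZVP//B3LYP-D3(BJ)/def2-SVP in the gas phase goes with the longer C7-C6 distance at the transition state.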